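The ring to watch at the saddle point has six atoms, and all of them can be picked out in the labelled reaction: `o1[cH:2][cH:4][cH:1][cH:5]1.c1ccc(/[CH:6]=[N:3]/c2ncco2)cc1>>c1ccc([C@@H:6]2[C@@H:2]3O[C@@H:5]([CH:1]=[CH:4]3)[N:3]2c2ncco2)cc1`. Four of them, C2, C4, C1 and C5, are the carbons of the furan `c1ccoc1`. The other two, C6 and N3, are the ends of the imine double bond in `[CH:6](=[N:3]\c1ncco1)/c1ccccc1`, with a phenyl group on C6 and an oxazole ring on N3. As drawn, from left to right, this step is a hetero-Diels-Alder reaction of a diene with a heterodienophile.

Reading the drawing across the arrow, C2-C6 is a new bond and C5-N3 is a new bond, and these tie the two molecules into one bridged product with the furan oxygen as the bridge. C6-N3 drops to a single bond. C2-C4 and C1-C5 each drop to a single bond, and C4-C1 rises to a double bond.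

For someone planning a synthesis, the questions are plain ones. How high is the barrier to reach that saddle point? What reaction energy lies between the two sides? And how far do those two numbers differ from one level of theory to another, on the very same structures?

The saddle point and the minima on both sides were optimised at B3LYP-D3(BJ)/def2-SVP, and every other level here is a single point on those geometries. The setting, unless another is named: electronic energy, B3LYP-D3(BJ)/def2-SVP, the gas phase, with a barrier measured from the separated molecules. With these structures, the calculation finds a barrier that comes to 20.5 kcal/mol above the separated molecules, in electronic energy at B3LYP-D3(BJ)/def2-SVP in the gas phase. The step carries a 2.4 kcal/mol reaction energy between the separate, relaxed molecules of the two sides, in electronic energy at B3LYP-D3(BJ)/def2-SVP in the gas phase.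

Take B3LYP-D3(BJ)/def2-TZVP next, a change of basis set alone. The same saddle point now shows a barrier that comes to 23.9 kcal/mol above the separated molecules, in electronic energy at B3LYP-D3(BJ)/def2-TZVP//B3LYP-D3(BJ)/def2-SVP in the gas phase. For the two sides, the step has a 7.4 kcal/mol reaction energy between the separate, relaxed molecules of the two sides, in electronic energy at B3LYP-D3(BJ)/def2-TZVP//B3LYP-D3(BJ)/def2-SVP in the gas phase. Going from B3LYP-D3(BJ)/def2-SVP to B3LYP-D3(BJ)/def2-TZVP//B3LYP-D3(BJ)/def2-SVP, in electronic energy in the gas phase, raises the barrier, counted from the separated molecules, by 3.4 kcal/mol.

Then comes B3LYP/6-31G(d), a change of functional and basis set at once, on those same geometries. The saddle point here stands at a barrier that comes to 30.1 kcal/mol above the separated molecules, in electronic energy at B3LYP/6-31G(d)//B3LYP-D3(BJ)/def2-SVP in the gas phase. The two sides of the step are separated by an 11.7 kcal/mol reaction energy between the separate, relaxed molecules of the two sides, in electronic energy at B3LYP/6-31G(d)//B3LYP-D3(BJ)/def2-SVP in the gas phase. Going from B3LYP-D3(BJ)/def2-SVP to B3LYP/6-31G(d)//B3LYP-D3(BJ)/def2-SVP, in electronic energy in the gas phase, raises the barrier, counted from the separated molecules, by 9.6 kcal/mol. Outside that comparison, ωB97M-V/def2-TZVP, which benchmarks usually find more accurate, gives this step a barrier of 20.8 kcal/mol and a reaction energy of -3.6 kcal/mol on the same geometries. Whether the step is uphill or downhill therefore depends on the level.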